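An imine group and a formyl group stand on neighbouring carbons in one molecule, and a methyl group and an amino group stand at the two ends of a carbon-carbon double bond in the other: `[H]/N=[CH:9]\[CH:3]=O.C/[CH:5]=[CH:7]\N>>[H]/N=[CH:9]\[CH:7](N)[CH:5](C)[CH:3]=O`.

Sorted by what happens to the bonds, this step stands with steps that start from two molecules, from a public data set, recomputed at one level, in which likewise two carbon-carbon bonds form, a carbon-carbon bond breaks and a carbon-carbon double bond becomes a single bond. Of a structure only the changing bonds, and which of them have an atom in common, decide on membership; 10 non-hydrogen atoms is the largest member's size.

Which atom carries what? In `[H]/N=[CH:9]\[CH:3]=O`, C3 bears the oxygen of the formyl group and one hydrogen, while C9 bears the doubly bonded nitrogen and one hydrogen; that nitrogen has a hydrogen of its own. In `C/[CH:5]=[CH:7]\N`, the double bond lies between C5 and C7. C5 bears the methyl group, C7 the amino group, and each has one hydrogen.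

Which bonds change? C3-C9 breaks. C7-C9 forms, joining the imine carbon to the carbon with the amino group. C5-C3 forms, joining the carbon with the methyl group to the formyl carbon. C7-C5 drops to a single bond.

What shape do the reacting atoms take at the saddle point? There C3, C5, C7 and C9 form a ring of four atoms.

What is new in the product, `[H]/N=[CH:9]\[CH:7](N)[CH:5](C)[CH:3]=O`? The imine group and the formyl group, once neighbours, now stand at the two ends of a chain of four carbons, with C7 and C5 between them. C7 now bears C9 as well as its amino group, and C5 bears C3 as well as its methyl group.

The two barriers told here count from the separated molecules; in this class two molecules meet at the saddle point; all at B3LYP-D3(BJ)/def2-SVP, geometries and harmonic frequencies too, as ideal gases at 298.15 K and 1 atm each. To reach a free energy of activation the electronic barrier is corrected for zero-point energy, for thermal enthalpy and, through minus the temperature times its change, for entropy. In electronic energy the barrier is 39.8 kcal/mol, in free energy 54.0 kcal/mol: this step's correction comes to +14.2 kcal/mol. The entropy term alone comes to +14.0 kcal/mol: at the saddle point two molecules move as one unit, and free motion has turned into vibration. Among 186 steps of this class the correction runs from +12.2 kcal/mol to +15.2 kcal/mol in four cases of five, with +13.8 kcal/mol as its median; the step told here lies inside that range. An estimate for a further step of the class: its electronic barrier and 13.8 kcal/mol on top, give or take 1.6 kcal/mol; at least four counted steps in five bear that out. 39.8 kcal/mol plus 13.8 kcal/mol makes 53.6 kcal/mol; computed: 54.0 kcal/mol; the gap, 0.4 kcal/mol, lies inside the margin.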